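Look at what is drawn: `c1csc([C:5]#[N+:6][O-:4])c1.CO/[CH:3]=[CH:8]/C>>CO[C@@H:3]1[C:5](c2cccs2)=[N:6][O:4][C@H:8]1C`. What sits on the reacting atoms? C5 carries a thiophene ring and is joined through N6 to O4; N6 has the formal positive charge and O4 the negative one. In the other partner, C3 carries a methoxy group and C8 a methyl group. Two bonds form, C5-C3 and O4-C8, while C3-C8 drops to a single bond and C5-N6 drops from a triple to a double bond. The new ring holds five atoms: C3, C5, N6, O4 and C8. As drawn, from left to right, this step is a 1,3-dipolar cycloaddition of a nitrile oxide to an alkene.

So how high is the barrier? And when you quote one number, what exactly have you chosen? Fix one convention to begin with. What follows is electronic energy at ωB97M-V/def2-TZVP on geometries from B3LYP-D3(BJ)/def2-SVP in the gas phase, with each barrier counted from the separated molecules, wherever nothing else is named. On that convention, the climb to the saddle point comes out as a barrier of 15.8 kcal/mol above the separated molecules, in electronic energy at ωB97M-V/def2-TZVP//B3LYP-D3(BJ)/def2-SVP in the gas phase.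

Is that the barrier? It is one answer, and you can walk through the others one kind of energy at a time. Include the zero-point energy and you have a barrier of 16.3 kcal/mol above the separated molecules, in electronic energy with zero-point energy at ωB97M-V/def2-TZVP//B3LYP-D3(BJ)/def2-SVP in the gas phase. Go on to enthalpy, and the calculation places the saddle point at a barrier of 16.0 kcal/mol above the separated molecules, in enthalpy at ωB97M-V/def2-TZVP//B3LYP-D3(BJ)/def2-SVP in the gas phase.

And free energy? The free energy of activation is the difference in free energy between the saddle point and the chosen starting state, at a given temperature and standard state. The harmonic treatment of the vibrations gives a barrier of 28.9 kcal/mol above the separated molecules, in free energy (harmonic, 1 atm) at ωB97M-V/def2-TZVP//B3LYP-D3(BJ)/def2-SVP in the gas phase. Swap in the other treatment of the low modes and you arrive at a barrier of 29.7 kcal/mol above the separated molecules, in free energy (low modes after Grimme, 1 atm) at ωB97M-V/def2-TZVP//B3LYP-D3(BJ)/def2-SVP in the gas phase. Now the standard state: with the harmonic treatment again, you find a barrier of 27.0 kcal/mol above the separated molecules, in free energy (harmonic, 1 M) at ωB97M-V/def2-TZVP//B3LYP-D3(BJ)/def2-SVP in the gas phase. The low-mode treatment in that same standard state brings a barrier of 27.8 kcal/mol above the separated molecules, in free energy (low modes after Grimme, 1 M) at ωB97M-V/def2-TZVP//B3LYP-D3(BJ)/def2-SVP in the gas phase.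

From where have you been counting? From the separated molecules. Turn to the other starting point and you get a barrier of 21.7 kcal/mol above the complex of the two partners, in electronic energy at ωB97M-V/def2-TZVP//B3LYP-D3(BJ)/def2-SVP in the gas phase. The free-energy count from there stands at a barrier of 24.1 kcal/mol above the complex of the two partners, in free energy (harmonic, 1 M) at ωB97M-V/def2-TZVP//B3LYP-D3(BJ)/def2-SVP in the gas phase.

How far apart do the two zeros lie? Counted from the complex of the two partners the barrier in electronic energy at B3LYP-D3(BJ)/def2-SVP in the gas phase is 8.2 kcal/mol higher than counted from the separated molecules. The depth of the complex is no sharp number here: in a double-zeta basis close partners borrow each other's basis functions, and that lowers both the complex and the transition state by a few kcal/mol against the separated molecules.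

Where does the step lead? The step ends with a -43.3 kcal/mol reaction energy between the minima at the two ends of the path, in electronic energy at ωB97M-V/def2-TZVP//B3LYP-D3(BJ)/def2-SVP in the gas phase. It also shows a -33.2 kcal/mol reaction energy between the minima at the two ends of the path, in electronic energy at B3LYP-D3(BJ)/def2-SVP in the gas phase.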